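Notes to self on what "the barrier" means for one saddle point. Start from the drawings: `[F-:7].Cc1ccc([CH2:1][Br:3])cc1>>Cc1ccc([CH2:1][F:7])cc1.[Br-:3]`. C1 is a methylene carbon. It carries two hydrogens, the bromine Br3 and a benzene ring, and that ring has a methyl group on the carbon opposite. The other reactant is a bare fluoride ion, F7. In this single step F7-C1 forms and C1-Br3 breaks, and Br3 leaves as bromide.

What would one expect without any numbers? The forecaster reasoned that the ring next to C1 could spread the charge gathering on the two axial atoms, and that the para methyl group would help a bit. It reasoned that bromide should leave easily. It thought that fluoride would be a strong nucleophile in a polar aprotic continuum. The forecaster argued that counting from the complex means part of the association has already been paid, so it expected a moderate climb. For the energy of the reaction, the forecaster expected the swap of the carbon-bromine bond for a stronger carbon-fluorine bond to pay well. It thought that trading the small fluoride ion for the large bromide ion would give some of that back, and that the net result should stay clearly negative.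

Convention before any energy: barriers are counted from the complex of the two partners; the geometries were optimised in that medium too; unless something else is named they are given in electronic energy, in a conductor-like polarizable continuum model of acetonitrile, at ωB97M-V/def2-TZVP//B3LYP-D3(BJ)/ma-def2-SVP (with p functions on hydrogen).

With that fixed, the saddle point has a barrier of 8.1 kcal/mol in electronic energy above the complex of the two partners at ωB97M-V/def2-TZVP//B3LYP-D3(BJ)/ma-def2-SVP (with p functions on hydrogen) in a conductor-like polarizable continuum model of acetonitrile. On the height of that climb, the blind forecast of 15.0 kcal/mol for the barrier in electronic energy above the complex of the two partners at ωB97M-V/def2-TZVP//B3LYP-D3(BJ)/ma-def2-SVP (with p functions on hydrogen) in a conductor-like polarizable continuum model of acetonitrile came out 6.9 kcal/mol too high. The two ends of the path are linked by a -29.2 kcal/mol reaction energy in electronic energy between the minima at the two ends of the path at ωB97M-V/def2-TZVP//B3LYP-D3(BJ)/ma-def2-SVP (with p functions on hydrogen) in a conductor-like polarizable continuum model of acetonitrile. The blind forecast of -24.0 kcal/mol for the reaction energy in electronic energy between the minima at the two ends of the path at ωB97M-V/def2-TZVP//B3LYP-D3(BJ)/ma-def2-SVP (with p functions on hydrogen) in a conductor-like polarizable continuum model of acetonitrile came out 5.2 kcal/mol too high.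

Now the same saddle point in other kinds of energy, one after another. Zero-point energy comes next: going from electronic energy to electronic energy with zero-point energy at B3LYP-D3(BJ)/ma-def2-SVP (with p functions on hydrogen) in a conductor-like polarizable continuum model of acetonitrile moves the barrier, counted from the complex of the two partners, by 0.4 kcal/mol, which counts as about the same. With thermal terms, going from electronic energy to enthalpy at B3LYP-D3(BJ)/ma-def2-SVP (with p functions on hydrogen) in a conductor-like polarizable continuum model of acetonitrile moves the barrier, counted from the complex of the two partners, by 0.9 kcal/mol, which counts as about the same, and the calculation has a barrier of 7.2 kcal/mol in enthalpy above the complex of the two partners at ωB97M-V/def2-TZVP//B3LYP-D3(BJ)/ma-def2-SVP (with p functions on hydrogen) in a conductor-like polarizable continuum model of acetonitrile.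

The free energy of activation is the free energy of the transition state minus that of the chosen starting point, with the entropy term included alongside the enthalpy.

In the plain harmonic treatment, going from electronic energy to free energy (harmonic, 1 atm) at B3LYP-D3(BJ)/ma-def2-SVP (with p functions on hydrogen) in a conductor-like polarizable continuum model of acetonitrile raises the barrier, counted from the complex of the two partners, by 1.9 kcal/mol. That version of the number is a barrier of 10.0 kcal/mol in free energy (harmonic, 1 atm) above the complex of the two partners at ωB97M-V/def2-TZVP//B3LYP-D3(BJ)/ma-def2-SVP (with p functions on hydrogen) in a conductor-like polarizable continuum model of acetonitrile. The treatment of the low modes is the next thing to switch: going from electronic energy to free energy (low modes after Grimme, 1 atm) at B3LYP-D3(BJ)/ma-def2-SVP (with p functions on hydrogen) in a conductor-like polarizable continuum model of acetonitrile moves the barrier, counted from the complex of the two partners, by 0.5 kcal/mol, which counts as about the same. The standard state is the final setting to go through, and there the step shows a barrier of 8.6 kcal/mol in free energy (low modes after Grimme, 1 M) above the complex of the two partners at ωB97M-V/def2-TZVP//B3LYP-D3(BJ)/ma-def2-SVP (with p functions on hydrogen) in a conductor-like polarizable continuum model of acetonitrile.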